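`CC(C)[C:1]#[N+:5][O-:8].C[C:6]#[C:9]CO`

If the group on C9 of the alkyne is changed from bromo to hydroxymethyl, what happens to the barrier of this ring closure?

The hydroxymethyl member is `CC(C)[C:1]#[N+:5][O-:8].C[C:6]#[C:9]CO>>CC(C)[c:1]1[n:5][o:8][c:9](CO)[c:6]1C`, and the bromo member is `CC(C)[C:1]#[N+:5][O-:8].C[C:6]#[C:9]Br>>CC(C)[c:1]1[n:5][o:8][c:9](Br)[c:6]1C`. Both start from the same nitrile oxide, `CC(C)[C:1]#[N+:5][O-:8]`, whose C1 carries an isopropyl group. Both alkynes have a methyl group on C6. The other alkyne end is where they part: in `C[C:6]#[C:9]CO`, C9 carries a carbon bearing a hydroxyl group; in `C[C:6]#[C:9]Br`, C9 carries bromine directly. Reading the drawing, two bonds form: C1-C6 and O8-C9. They close a ring of five atoms: C1, N5, O8, C9 and C6. The changed group stands on C9, an atom that gains a bond.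

Open points to keep in mind: how far apart are the two barriers, does O8-C9 come along differently from C1-C6 once the group is swapped, and what charge sits on O8 and C9?

Barrier next. Unless something else is named, barriers are counted from the separated molecules and given in electronic energy, in the gas phase, at ωB97M-V/def2-TZVP//B3LYP-D3(BJ)/def2-SVP. In this pair, from the bromo member to the hydroxymethyl member the barrier in electronic energy above the separated molecules at ωB97M-V/def2-TZVP//B3LYP-D3(BJ)/def2-SVP in the gas phase goes down by 4.3 kcal/mol, from 18.0 kcal/mol to 13.7 kcal/mol. Beside that, the barrier in electronic energy above the separated molecules at B3LYP-D3(BJ)/def2-SVP in the gas phase for the hydroxymethyl member, 8.2 kcal/mol, is lower than that for the bromo member, 13.9 kcal/mol.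

On to the transition states, where by bond order is meant the Wiberg bond order in the IAO basis, by charge the IAO charge, at B3LYP-D3(BJ)/def2-SVP. The transition state is early in both members. The changed group sits at one end of O8-C9, the bond to ask about now, with C1-C6 as its partner. For these two bonds, at the transition state of the bromo member, C1-C6 and O8-C9 are about equally far along. The two members are about the same in the share of its change in bond order that C1-C6 has made, the share of its change in bond order that O8-C9 has made and the charge on C6, all at the transition state.

Where does each step end? The reaction energy in electronic energy between the separate, relaxed molecules of the two sides at ωB97M-V/def2-TZVP//B3LYP-D3(BJ)/def2-SVP in the gas phase for the bromo member, -85.0 kcal/mol, is lower than that for the hydroxymethyl member, -82.3 kcal/mol.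

Back to the transition states and the two atoms of O8-C9. On the atom that bears the group, the charge on C9 at the transition state of the hydroxymethyl member, -0.02 e, is more positive than that at the transition state of the bromo member, -0.17 e. On its oxygen partner, the charge on O8 at the transition state of the hydroxymethyl member, -0.36 e, is more negative than that at the transition state of the bromo member, -0.31 e.

Does the barrier go along with the charge on O8 in this pair?

In this pair the lower barrier in electronic energy above the separated molecules at ωB97M-V/def2-TZVP//B3LYP-D3(BJ)/def2-SVP in the gas phase goes with the more negative charge on O8 at the transition state.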